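How high is the barrier of this step, when one saddle point seems to carry so many different numbers?

Start with what sits on the reacting atoms in the drawing: `N#CC[N:1]=[N+:3]=[N-:7].C[C:8](C)=[CH:5]C1CC1>>C[C:8]1(C)[N:1](CC#N)[N:3]=[N:7][C@@H:5]1C1CC1`. N1 of the azide carries a cyanomethyl group. C8 of the alkene carries two methyl groups, and C5 carries a hydrogen and a cyclopropyl ring. Two new bonds form, N1-C8 and N7-C5, and the ring that closes holds five atoms. C8-C5 drops to a single bond. N1-N3 drops to a single bond as well.

The step drawn here, read from left to right, is a 1,3-dipolar cycloaddition of an azide to an alkene.

From the structures alone, the forecaster reasoned that the azide would have to bend out of its linear shape. It argued that the frontier orbital gap would make the step sluggish. The forecaster thought that the cyanomethyl group would lower the orbitals of the azide. It also expected the methyl groups and the cyclopropyl ring to make the alkene mildly electron-rich, and that the pairing would be somewhat matched. For the overall energy, the forecaster reasoned that the step would trade two pi bonds for two sigma bonds. It judged that the quaternary carbon of the product would cost some of that gain.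

To put a number on the climb, we first fix a convention: unless something else is named, barriers are counted from the separated molecules and given in electronic energy, in the gas phase, at ωB97M-V/def2-TZVP//B3LYP-D3(BJ)/def2-SVP. For this saddle point the calculation arrives at a 19.4 kcal/mol barrier at ωB97M-V/def2-TZVP//B3LYP-D3(BJ)/def2-SVP in the gas phase, in electronic energy, above the separated molecules. On the height of the climb, the blind forecast of 24.0 kcal/mol for the barrier in electronic energy above the separated molecules at ωB97M-V/def2-TZVP//B3LYP-D3(BJ)/def2-SVP in the gas phase proved 4.6 kcal/mol too high.

Now change the kind of energy and keep the saddle point. Zero-point energy is the energy of vibration that a molecule keeps even in its lowest state. With that term included, the saddle point carries a 20.1 kcal/mol barrier at ωB97M-V/def2-TZVP//B3LYP-D3(BJ)/def2-SVP in the gas phase, in electronic energy with zero-point energy, above the separated molecules. At B3LYP-D3(BJ)/def2-SVP in the gas phase, electronic energy with zero-point energy in place of electronic energy moves the barrier, counted from the separated molecules, by 0.7 kcal/mol: the two values count as about the same. The next kind brings a 19.7 kcal/mol barrier at ωB97M-V/def2-TZVP//B3LYP-D3(BJ)/def2-SVP in the gas phase, in enthalpy, above the separated molecules. At B3LYP-D3(BJ)/def2-SVP in the gas phase, enthalpy in place of electronic energy moves the barrier, counted from the separated molecules, by 0.3 kcal/mol: the two values count as about the same.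

Free energy comes next, and here the step shows a 33.0 kcal/mol barrier at ωB97M-V/def2-TZVP//B3LYP-D3(BJ)/def2-SVP in the gas phase, in free energy (harmonic, 1 atm), above the separated molecules. At B3LYP-D3(BJ)/def2-SVP in the gas phase, free energy (harmonic, 1 atm) in place of electronic energy raises the barrier, counted from the separated molecules, by 13.6 kcal/mol. Treating the low modes separately leads to a 33.9 kcal/mol barrier at ωB97M-V/def2-TZVP//B3LYP-D3(BJ)/def2-SVP in the gas phase, in free energy (low modes after Grimme, 1 atm), above the separated molecules. The other standard state gives a 31.2 kcal/mol barrier at ωB97M-V/def2-TZVP//B3LYP-D3(BJ)/def2-SVP in the gas phase, in free energy (harmonic, 1 M), above the separated molecules. Both changes at once give a 32.0 kcal/mol barrier at ωB97M-V/def2-TZVP//B3LYP-D3(BJ)/def2-SVP in the gas phase, in free energy (low modes after Grimme, 1 M), above the separated molecules.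

Now keep the geometries and vary the level instead. On the geometries optimised at B3LYP-D3(BJ)/def2-SVP, the saddle point's and those of the minima on both sides, the barrier in electronic energy above the separated molecules in the gas phase comes to 12.8 kcal/mol at B3LYP-D3(BJ)/def2-SVP, 20.8 kcal/mol at B3LYP/6-31G(d), 11.8 kcal/mol at B3LYP-D3(BJ)/6-31G(d), 16.9 kcal/mol at ωB97X-D/def2-SVP and 19.4 kcal/mol at ωB97M-V/def2-TZVP. With B3LYP-D3(BJ)/def2-SVP as the reference, B3LYP/6-31G(d)//B3LYP-D3(BJ)/def2-SVP gives a barrier, counted from the separated molecules, that is 8.0 kcal/mol higher, in electronic energy in the gas phase. With B3LYP-D3(BJ)/def2-SVP as the reference, ωB97X-D/def2-SVP//B3LYP-D3(BJ)/def2-SVP gives a barrier, counted from the separated molecules, that is 4.1 kcal/mol higher, in electronic energy in the gas phase.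

Last comes where the step leads. The path ends with a reaction energy of -22.9 kcal/mol at B3LYP-D3(BJ)/def2-SVP in the gas phase, in electronic energy, between the minima at the two ends of the path. It also shows a reaction energy of -28.1 kcal/mol at ωB97M-V/def2-TZVP//B3LYP-D3(BJ)/def2-SVP in the gas phase, in electronic energy, between the minima at the two ends of the path. The step has a reaction energy of -34.2 kcal/mol at ωB97M-V/def2-TZVP//B3LYP-D3(BJ)/def2-SVP in the gas phase, in electronic energy, between the separate, relaxed molecules of the two sides. The blind forecast of -22.0 kcal/mol for the reaction energy in electronic energy between the separate, relaxed molecules of the two sides at ωB97M-V/def2-TZVP//B3LYP-D3(BJ)/def2-SVP in the gas phase proved 12.2 kcal/mol too high.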